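`COC(OC)[C:5]1=[CH:2][C@H:7](C)[S:4](=O)(=O)[CH2:9]1`

Take the bonds C7-S4 and C9-S4 and see what has to become of them in this reaction: `COC(OC)[C:5]1=[CH:2][C@H:7](C)[S:4](=O)(=O)[CH2:9]1>>COC(OC)[C:5](/[CH:2]=[CH:7]\C)=[CH2:9].O=[S:4]=O`. The step drawn here, read from left to right, is a cheletropic loss of sulfur dioxide from a 3-sulfolene to a diene. What must break? Both of those bonds, the two links that hold S4 in the ring.

What does the reactant look like? You have a five-membered ring of C5, C2, C7, S4 and C9, and its one carbon-carbon double bond is C2-C5. S4 bears two oxygen atoms by double bonds, and its only other neighbours are C7 and C9. C7 is a stereocentre: beyond its two ring bonds it carries a hydrogen and a methyl group. C9 is a methylene carbon, and C2 carries one hydrogen. C5 carries no hydrogen; its substituent is the dimethoxymethyl group, a carbon with one hydrogen and two methoxy groups.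

What happens to the carbon framework? C7-C2 rises to a double bond, C5-C9 rises to a double bond, and C2-C5 drops to a single bond. All three are links already present in the ring, so no pair of atoms that starts unbonded ends up bonded. The dimethoxymethyl group and the methyl group have no bond on the list of changes.

What is new on the right-hand side? The ring is gone, and S4 with its two oxygen atoms is now sulfur dioxide, bonded to no carbon. The diene is open-chain: C9 is a terminal methylene, and C7 is no longer a stereocentre, its methyl group drawn cis to C5 across C2-C7.

In this class one molecule passes through the saddle point; level, geometries and harmonic frequencies: B3LYP-D3(BJ)/def2-SVP, gas phase; both barriers count from the reactant at its lowest located minimum. Zero-point energy is what a molecule's vibrations keep at absolute zero; a barrier takes in its change from starting point to saddle point. In electronic energy 23.3 kcal/mol, with zero-point energy 21.2 kcal/mol: this reaction's correction comes to -2.1 kcal/mol. 488 reactions of the class are counted: their median correction is -2.0 kcal/mol, and four of five run from -2.2 kcal/mol to -1.7 kcal/mol. Among these reactions a correction of -2.0 kcal/mol brought the electronic barrier to the one with zero-point energy, within a margin of 0.3 kcal/mol, in at least four cases in five. Here: 23.3 kcal/mol less 2.0 kcal/mol leaves 21.3 kcal/mol, against 21.2 kcal/mol computed: 0.1 kcal/mol apart, inside the margin. With the geometries unchanged, a better level, ωB97M-V/def2-TZVP, gives this step an electronic barrier of 39.2 kcal/mol.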